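How high is the barrier in the one step on our board, and what do its changing bonds look like at the transition state?

Let us write the step out in full: `[c:2]1([O-:6])nc(N)nc2c1[n+](C)cn2-c1cc(ccc1)C(=O)[O-].c1([CH2:4][Br:1])ccc(F)cc1>>c1n(-c2cc(C(=O)[O-])ccc2)c2c([n+]1C)[c:2]([O:6][CH2:4]c1ccc(F)cc1)nc(n2)N.[Br-:1]`

The change drawn is an SN2 attack on an alkyl halide by an aryloxide.

We begin with what the drawing tells us. The substrate is a fused pair of rings, one five-membered and one six-membered. The five-membered ring carries a methyl group on a positively charged nitrogen, and its other nitrogen bears a benzene ring with a carboxylate on it. C2 sits in the ring that bears the amino group, between a ring nitrogen and a fusion carbon, and it holds O6, which carries a formal negative charge. In the fluorobenzyl bromide, C4 is a methylene carbon bonded to Br1 and to a benzene ring with fluorine para to it.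

So we have two bonds to watch at C4: O6-C4 forms and C4-Br1 breaks. Two lengths go on the board for comparison: C4-Br1 measuring 1.97 Å at the path's reactant end, and O6-C4 measuring 1.46 Å at the end of the path. What do these two bonds measure between those pictures? The optimised saddle point shows 1.93 Å for O6-C4 and 2.58 Å for C4-Br1 in the transition state.

What angle do the three reacting atoms make there? The calculation returns an angle O6-C4-Br1 of 167° in the transition state.

We want bond orders and a look at the charge next. A word on our terms: GFN2-xTB supplied the Wiberg bond orders and the charges. How far has each of the two bonds changed? We read an O6-C4 bond order of 0.36 at the saddle beside a C4-Br1 bond order of 0.42.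

O6 keeps its bond to C2 in both drawn structures. What does that bond look like at the transition state? Here we find a C2-O6 bond order of 1.39.

Now the two molecules as wholes: in which direction does charge move between them? The substrate has given up charge at the saddle point, and the fluorobenzyl bromide has taken up charge at the saddle point.

That leaves our opening question, and we need to fix our terms for it. Both geometries and energies are those of OrbMol v2, a neural network potential. For the energies, the zero is the complex of both partners, in gas-phase electronic energy, where nothing else is named. For this step, the computation returns a 29.7 kcal/mol barrier. One initial conformer lies behind the barrier. The potential approximates ωB97M-V with def2-TZVPD.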